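A student asks: when the diene `COC1=CC=CC1` meets the alkyne `C#CC#N`, which way round can the alkyne add, and how high is the barrier each way?

Start with the drawing. The diene is a five-membered ring, `CO[C:9]1=[CH:6][CH:5]=[CH:1]C1`. C9 carries the methoxy group and a double bond to C6, C5 is double-bonded to C1, and a ring methylene joins C1 back to C9. The two ends of the diene are therefore different: C9 bears the methoxy group, while C1 bears a hydrogen. The alkyne, `N#C[C:7]#[CH:4]`, has two different ends as well: C7 bears the cyano group and C4 bears a hydrogen.

Each end of the alkyne can reach either end of the diene, and that is the fork. On path 1, C9-C4 and C1-C7 form, giving `CO[C@:9]12[CH:6]=[CH:5][C@H:1](C1)[C:7](C#N)=[CH:4]2`. On path 2, C9-C7 and C1-C4 form, giving `CO[C@@:9]12[CH:6]=[CH:5][C@@H:1]([CH:4]=[C:7]1C#N)C2`, where the carbons bearing the methoxy and cyano groups are directly bonded. The rest is common to both paths: C6-C5 rises to a double bond, while C9-C6 and C5-C1 drop to single bonds and C7-C4 drops from a triple to a double bond. At each transition state the reacting atoms form a ring of six atoms.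

What would one expect from the structures alone? The forecaster reasoned that the methoxy group on C9 would push the largest coefficient of the occupied frontier orbital onto C1. It reasoned that the cyano group would make the unoccupied frontier orbital largest on C4. The forecaster argued that C1 meeting C4 would be the best matched pairing, and that path 1 would suffer from a mismatch. The forecaster expected that path 2 would have the lower barrier. It also guessed a definite size for the gap between the two.

What follows is electronic energy at ωB97M-V/def2-TZVP on geometries from B3LYP-D3(BJ)/def2-SVP in the gas phase wherever nothing else is named, with each barrier counted from the separated molecules. On the order of the two paths, the blind forecast that path 2 would have the lower barrier holds: the barrier in electronic energy above the separated molecules at ωB97M-V/def2-TZVP//B3LYP-D3(BJ)/def2-SVP in the gas phase on path 1, 15.9 kcal/mol, is higher than that on path 2, 13.3 kcal/mol. The blind forecast of 2.0 kcal/mol for the gap by which path 2 would lie below the other, both barriers taken in electronic energy above the separated molecules at ωB97M-V/def2-TZVP//B3LYP-D3(BJ)/def2-SVP in the gas phase, came out 0.6 kcal/mol too small, which counts as a hit.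

Put as a single gap, the barrier in electronic energy above the separated molecules at ωB97M-V/def2-TZVP//B3LYP-D3(BJ)/def2-SVP in the gas phase of path 1 lies 2.6 kcal/mol above that of path 2. Path 2 is favoured over path 1, of the paths computed.

What of the products? The reaction energy in electronic energy between the separate, relaxed molecules of the two sides at ωB97M-V/def2-TZVP//B3LYP-D3(BJ)/def2-SVP in the gas phase on path 2, -37.1 kcal/mol, and that on path 1, -36.8 kcal/mol, are about the same.

Where, then, do the two transition states differ? The bond orders are of Wiberg's kind, in the IAO basis and the charges are IAO charges, at B3LYP-D3(BJ)/def2-SVP. The transition state is early in both paths, and the two paths are about the same in the mean share of their change in bond order that the two forming bonds have made and the charge on C1, all at the transition state.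

Next comes the balance between the two forming bonds: the synchronicity at the transition state of path 2, 0.39, is smaller than that at the transition state of path 1, 0.88. On path 2 the two can be named, and at the transition state of path 2, C1-C4 is further along than C9-C7.

Now the carbon that carries the methoxy group: the charge on C9 at the transition state of path 1, 0.23 e, is more negative than that at the transition state of path 2, 0.26 e. The alkyne on path 1 shows C4 with a charge of -0.17 e at the transition state of path 1 and C7 with a charge of -0.09 e. The alkyne on path 2 shows C4 with a charge of -0.14 e at the transition state of path 2 and C7 with a charge of -0.14 e.

For the level that supplied the geometries, the barrier in electronic energy above the separated molecules at B3LYP-D3(BJ)/def2-SVP in the gas phase on path 2, 5.5 kcal/mol, is lower than that on path 1, 11.2 kcal/mol.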